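Let us start with what the two paths have in common and put it on the board: the partners are `c1ccc([C:6]#[N+:9][CH2-:1])cc1` and `c1coc([C:3]#[CH:2])c1`. In the left-hand molecule C6 carries a phenyl ring, N9 carries the formal positive charge, and C1 is a methylene end with the formal negative charge. In the right-hand molecule C3 carries a furan ring and C2 carries the terminal hydrogen. The chain of three atoms C6, N9 and C1 has to meet the two alkyne carbons with both of its ends, and in either case two new carbon-carbon bonds form.

The fork lies in the pairing. We write one outcome as `c1ccc([C:6]#[N+:9][CH2-:1])cc1.c1coc([C:3]#[CH:2])c1>>c1ccc([C:6]2=[N:9][CH2:1][C:3](c3ccco3)=[CH:2]2)cc1`. Here C6-C2 forms and C1-C3 forms, and we call this the substituted carbon at unsubstituted carbon path. The other outcome is `c1ccc([C:6]#[N+:9][CH2-:1])cc1.c1coc([C:3]#[CH:2])c1>>c1ccc([C:6]2=[N:9][CH2:1][CH:2]=[C:3]2c2ccco2)cc1`. Here C6-C3 forms and C1-C2 forms, and we call this the substituted carbon at substituted carbon path. Each product, `[CH:2]1=[C:3](c2ccco2)[CH2:1][N:9]=[C:6]1c1ccccc1` on one side and `[CH:2]1=[C:3](c2ccco2)[C:6](c2ccccc2)=[N:9][CH2:1]1` on the other, holds a five-membered ring. In the one, C2 stands between the carbon with the phenyl ring and the carbon with the furan ring; in the other, C6 and C3 are bonded directly. C2-C3 is drawn triple in the alkyne and double in both products, and C6-N9 likewise goes from triple to double.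

So what is open? How far has each new bond come at each transition state? How high is each barrier? Does one pairing stand apart from the other?

We need one convention for the bonds: by bond order is meant the Wiberg bond order in the IAO basis, by charge the IAO charge, at B3LYP-D3(BJ)/def2-SVP. Take the pairing of C6 with C2 and of C1 with C3: C6-C2 has made 18% of its change in bond order at the transition state of the substituted carbon at unsubstituted carbon path, and C1-C3 has made 16% of its change in bond order. Is one of these two bonds out in front? C6-C2 and C1-C3 are about equally far along at the transition state of the substituted carbon at unsubstituted carbon path. Now the other pairing, C6 with C3 and C1 with C2: C6-C3 has made 16% of its change in bond order at the transition state of the substituted carbon at substituted carbon path, and C1-C2 has made 21% of its change in bond order. Where do these saddle points stand between reactants and products? The transition state is early in both paths.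

Now the heights. Barriers are counted from the separated molecules; unless something else is named they are given in electronic energy, in the gas phase, at ωB97M-V/def2-TZVP//B3LYP-D3(BJ)/def2-SVP. On that footing, the barrier in electronic energy above the separated molecules at ωB97M-V/def2-TZVP//B3LYP-D3(BJ)/def2-SVP in the gas phase on the substituted carbon at unsubstituted carbon path, 5.9 kcal/mol, and that on the substituted carbon at substituted carbon path, 5.5 kcal/mol, are about the same. How wide is the gap between them? In the calculation, the barrier in electronic energy above the separated molecules at ωB97M-V/def2-TZVP//B3LYP-D3(BJ)/def2-SVP in the gas phase of the substituted carbon at substituted carbon path and that of the substituted carbon at unsubstituted carbon path lie 0.4 kcal/mol apart, which counts as about the same. As for a choice between the two pairings, the substituted carbon at substituted carbon path and the substituted carbon at unsubstituted carbon path lie too close to name a winner.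

What sets the two saddle points apart? Take the carbon with the phenyl ring: the charge on C6 at the transition state of the substituted carbon at unsubstituted carbon path, 0.01 e, is more negative than that at the transition state of the substituted carbon at substituted carbon path, 0.05 e. The methylene end comes next: the charge on C1 at the transition state of the substituted carbon at unsubstituted carbon path, -0.23 e, and that at the transition state of the substituted carbon at substituted carbon path, -0.25 e, are about the same. The alkyne carbons carry a charge of -0.21 e on C2 at the transition state of the substituted carbon at unsubstituted carbon path and a charge of -0.10 e on C3. On the other path they carry a charge of -0.22 e on C2 at the transition state of the substituted carbon at substituted carbon path and a charge of -0.07 e on C3.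

What of the two products themselves? The reaction energy in electronic energy between the separate, relaxed molecules of the two sides at ωB97M-V/def2-TZVP//B3LYP-D3(BJ)/def2-SVP in the gas phase on the substituted carbon at unsubstituted carbon path, -100.2 kcal/mol, is lower than that on the substituted carbon at substituted carbon path, -96.8 kcal/mol. Last comes the pair of barriers from the geometry optimisation: the barrier in electronic energy above the separated molecules at B3LYP-D3(BJ)/def2-SVP in the gas phase on the substituted carbon at unsubstituted carbon path, 2.8 kcal/mol, and that on the substituted carbon at substituted carbon path, 2.8 kcal/mol, are about the same.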